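What do the drawn structures alone tell us? The first partner, `[H]/N=C(/N)[CH:2]=[O:5]`, is an aldehyde whose carbonyl carbon C2 carries one hydrogen and an amidine group; O5 is its carbonyl oxygen. The second partner, `C[CH:8]=[O:3]`, is an aldehyde too, with a methyl group and one hydrogen on C8 and with O3 as its oxygen. The product `[H]/N=C(/N)[CH:2]1[O:5][CH:8](C)[O:3]1` is a ring of four atoms in which carbon and oxygen alternate. Two bonds form, C2-O3 and C8-O5, and nothing breaks. C2-O5 drops to a single bond, and C8-O3 drops to a single bond as well. At the saddle point the reacting atoms form a ring of four atoms.

What would someone say who had only these drawings? The forecaster reasoned that two carbonyl groups closing on each other suit each other poorly in their orbitals, and it reasoned that two strong double bonds are given up for ordinary single bonds in a small ring. A high barrier was therefore expected. The forecaster mistakenly thought that the amidine group feeds electron density into its carbonyl group, so that O5 should be the readier oxygen to attack; bound through its carbon, the amidine in fact withdraws electron density. C8 was thought to be an ordinary electrophilic carbon. The forecaster concluded that C8-O5 would change before C2-O3, with ring closure expected only beyond the saddle point. The path should then run in two stages through one transition state. That transition state was expected to be late.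

None of this can be tested until the terms are fixed. On the energies, what follows is electronic energy at B3LYP-D3(BJ)/def2-SVP in the gas phase wherever nothing else is named, with each barrier counted from the complex of the two partners. On the other quantities, charges are IAO charges and bond orders are Wiberg bond orders in the IAO basis.

Where do the four atoms stand in the middle of the stretch? The things to look at are the two new contacts and the energy: at 50% of the stretch of the path in which the bonds change the electronic energy at B3LYP-D3(BJ)/def2-SVP in the gas phase is 46.2 kcal/mol above the complex of the two partners, with C2-O3 at 1.82 Å (bond order 0.42), C8-O5 at 1.92 Å (0.35). How high is the top itself? The calculation gives a barrier in electronic energy above the complex of the two partners at B3LYP-D3(BJ)/def2-SVP in the gas phase that comes to 46.3 kcal/mol. A second level, applied to the same geometry, yields a barrier in electronic energy above the complex of the two partners at ωB97M-V/def2-TZVP//B3LYP-D3(BJ)/def2-SVP in the gas phase that comes to 42.6 kcal/mol. Against this height, the blind forecast of 40.0 kcal/mol for the barrier in electronic energy above the complex of the two partners at B3LYP-D3(BJ)/def2-SVP in the gas phase came out 6.3 kcal/mol too low.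

Where on the path is that top? The transition state lies at 52% of the stretch of the path in which the bonds change. On its position, then: the blind forecast that the transition state would be late does not hold: judged by how far the bond changes have come, the transition state is central.

Which of the two new bonds moves ahead? What has to be known is where each reaches its midpoint. In the calculation C2-O3 reaches half of its change at 54% of the stretch of the path in which the bonds change, and C8-O5 reaches half of its change at 57% of that stretch. The blind forecast that C8-O5 would change before C2-O3 along the path is one that the numbers lean against: they put C2-O3 ahead, though not by enough on every measure for a firm call. As to the shape of the path, the forecast that the path would run in two stages does not hold: along the path the bonds change in one stage.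

What remains to be asked is how the ring looks at the product end, in its two new bonds and in its energy: at 99% of the stretch of the path in which the bonds change the electronic energy at B3LYP-D3(BJ)/def2-SVP in the gas phase is 18.6 kcal/mol above the complex of the two partners, with C2-O3 at 1.48 Å (bond order 0.89), C8-O5 at 1.53 Å (0.86).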